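`COCC[S:2]C.C[S+:3](C)[CH3:6]`

How high is the barrier of this step, and which of the numbers people quote is the barrier?

Let us start with the drawing, before any number. One sulfur, S2, carries a methyl group and a two-carbon chain that ends in a methoxy group. The other sulfur, S3, carries three methyl groups, one of them C6, and it bears the formal positive charge. Here is the whole reaction: `COCC[S:2]C.C[S+:3](C)[CH3:6]>>COCC[S@+:2](C)[CH3:6].C[S:3]C`. On the right, C6 is bonded to S2, so the S2-C6 bond forms and the C6-S3 bond breaks. The formal positive charge now stands on S2, and S3 is neutral.

The step drawn here, read from left to right, is a bimolecular transfer of an alkyl group from an onium salt to a sulfide.

Now hear a blind forecast made from these structures. The forecaster reasoned that the incoming and the departing sulfur are both dialkyl sulfides. That should make the step nearly symmetric. The forecaster argued that the ether oxygen would withdraw electron density inductively. That should leave the product sulfonium slightly less well stabilized than the trimethylsulfonium reactant. The forecaster expected a mildly uphill reaction. For the barrier, the forecaster pictured a saturated carbon with both sulfur bonds long and partial. It expected the continuum to solvate that shared charge somewhat less well than the localized cation of the reactant, which would add to the intrinsic cost.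

Now to your question. Here the level is ωB97M-V/def2-TZVP//B3LYP-D3(BJ)/ma-def2-SVP (with p functions on hydrogen) in a conductor-like polarizable continuum model of acetonitrile, energies are told in electronic energy and a barrier is measured from the separated molecules, save where something else is named; the geometries were optimised in that medium too. For this step the calculation gives a barrier of 25.1 kcal/mol above the separated molecules, in electronic energy at ωB97M-V/def2-TZVP//B3LYP-D3(BJ)/ma-def2-SVP (with p functions on hydrogen) in a conductor-like polarizable continuum model of acetonitrile. The blind forecast of 22.0 kcal/mol for the barrier in electronic energy above the separated molecules at ωB97M-V/def2-TZVP//B3LYP-D3(BJ)/ma-def2-SVP (with p functions on hydrogen) in a conductor-like polarizable continuum model of acetonitrile proved 3.1 kcal/mol too low.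

That number is one of several, and each answers a slightly different question. Three choices separate them: where the count starts, which level of theory is used, and which medium surrounds the molecules.

Take the starting point. The two partners also form a complex, the minimum at the reactant end of the path, and the count can begin there. Then the same saddle point has a barrier of 29.2 kcal/mol above the complex of the two partners, in electronic energy at ωB97M-V/def2-TZVP//B3LYP-D3(BJ)/ma-def2-SVP (with p functions on hydrogen) in a conductor-like polarizable continuum model of acetonitrile. The two zeros can be compared at the level of the geometries too. Counted from the complex of the two partners the barrier in electronic energy at B3LYP-D3(BJ)/ma-def2-SVP (with p functions on hydrogen) in a conductor-like polarizable continuum model of acetonitrile is 5.6 kcal/mol higher than counted from the separated molecules. One caution: in a basis of this size each partner borrows the other's basis functions once the two are close, which lowers the complex and the transition state by a few kcal/mol against the separated molecules (basis-set superposition).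

Next, hold the structures fixed and change only the level of theory. Five levels can be set side by side. On the geometries optimised at B3LYP-D3(BJ)/ma-def2-SVP (with p functions on hydrogen), the saddle point's and those of the minima on both sides, the barrier in electronic energy above the separated molecules in a conductor-like polarizable continuum model of acetonitrile comes to 17.4 kcal/mol at B3LYP-D3(BJ)/ma-def2-SVP (with p functions on hydrogen), 18.8 kcal/mol at B3LYP-D3(BJ)/def2-TZVP, 24.0 kcal/mol at M06-2X/def2-TZVP, 21.6 kcal/mol at PBE0-D3(BJ)/def2-TZVP and 25.1 kcal/mol at ωB97M-V/def2-TZVP.

The medium is the third choice, and three continuum models can be compared. Take the first of them: going from the gas phase to a conductor-like polarizable continuum model of dichloromethane at B3LYP-D3(BJ)/ma-def2-SVP (with p functions on hydrogen), both on the geometries optimised in a conductor-like polarizable continuum model of acetonitrile, in electronic energy, raises the barrier, counted from the separated molecules, by 13.2 kcal/mol. The medium of the geometries comes next: going from the gas phase to a conductor-like polarizable continuum model of acetonitrile at B3LYP-D3(BJ)/ma-def2-SVP (with p functions on hydrogen), both on the geometries optimised in a conductor-like polarizable continuum model of acetonitrile, in electronic energy, raises the barrier, counted from the separated molecules, by 14.4 kcal/mol. The third model completes the set: going from the gas phase to a conductor-like polarizable continuum model of water at B3LYP-D3(BJ)/ma-def2-SVP (with p functions on hydrogen), both on the geometries optimised in a conductor-like polarizable continuum model of acetonitrile, in electronic energy, raises the barrier, counted from the separated molecules, by 14.6 kcal/mol.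

That leaves the place where the step leads. The step carries a reaction energy of 0.5 kcal/mol between the separate, relaxed molecules of the two sides, in electronic energy at ωB97M-V/def2-TZVP//B3LYP-D3(BJ)/ma-def2-SVP (with p functions on hydrogen) in a conductor-like polarizable continuum model of acetonitrile. The blind forecast of 1.0 kcal/mol for the reaction energy in electronic energy between the separate, relaxed molecules of the two sides at ωB97M-V/def2-TZVP//B3LYP-D3(BJ)/ma-def2-SVP (with p functions on hydrogen) in a conductor-like polarizable continuum model of acetonitrile proved 0.5 kcal/mol too high, which counts as a hit. The calculation finds a reaction energy of 2.0 kcal/mol between the minima at the two ends of the path, in electronic energy at ωB97M-V/def2-TZVP//B3LYP-D3(BJ)/ma-def2-SVP (with p functions on hydrogen) in a conductor-like polarizable continuum model of acetonitrile. The path shows a reaction energy of 1.2 kcal/mol between the minima at the two ends of the path, in electronic energy at B3LYP-D3(BJ)/ma-def2-SVP (with p functions on hydrogen) in a conductor-like polarizable continuum model of acetonitrile.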